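Take `COC(=O)[C:3]1=[C:6](OC(C)=O)[C@H:4]2O[C@@H:8]1[CH:7]=[CH:9]2>>COC(=O)[c:3]1[c:6](OC(C)=O)[cH:4]o[cH:8]1.[CH:9]#[CH:7]`: two bonds have to break, C4-C9 and C8-C7, and the drawing shows no new bond between atoms that were apart. As drawn, from left to right, this step is a retro-Diels-Alder loss of an alkyne from a 7-oxanorbornadiene to a furan.

On the left, C4 and C8 are the bridgeheads, tied to each other through the ring oxygen. C3 carries the methyl ester, C6 carries the acetate, and C3 and C6 share a double bond. C7 and C9 make up the two-carbon bridge with the other double bond. Cut the two bonds and that bridge leaves as acetylene, `C#C`, while C3, C6, C4, C8 and the oxygen remain as the five-membered ring of the furan `COC(=O)c1cocc1OC(C)=O`, with ester and acetate in place on neighbouring carbons.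

For anyone who makes these bicycles and wants the furan out, the working questions are plain. How high is the barrier to this cleavage? How much does that figure depend on the level of theory behind it? And what does the whole change cost between separate molecules?

The saddle point and the minima on both sides were optimised at B3LYP-D3(BJ)/def2-SVP, and the other levels here are single points on those structures. For the energies below, barriers are counted from the reactant at its lowest located minimum; unless something else is named they are given in electronic energy, in the gas phase, at B3LYP-D3(BJ)/def2-SVP. Getting the two bonds broken takes a barrier of 38.5 kcal/mol in electronic energy above the reactant at its lowest located minimum at B3LYP-D3(BJ)/def2-SVP in the gas phase. The first single point gives a barrier of 44.1 kcal/mol in electronic energy above the reactant at its lowest located minimum at PBE0-D3(BJ)/def2-SVP//B3LYP-D3(BJ)/def2-SVP in the gas phase. The second keeps that functional, swaps the basis set, and gives a barrier of 43.2 kcal/mol in electronic energy above the reactant at its lowest located minimum at PBE0-D3(BJ)/def2-TZVP//B3LYP-D3(BJ)/def2-SVP in the gas phase.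

What about the two sides as finished molecules, with the acetylene gone from the furan? The optimised structures carry an 18.2 kcal/mol reaction energy in electronic energy between the separate, relaxed molecules of the two sides at B3LYP-D3(BJ)/def2-SVP in the gas phase. The first single-point level has a 27.7 kcal/mol reaction energy in electronic energy between the separate, relaxed molecules of the two sides at PBE0-D3(BJ)/def2-SVP//B3LYP-D3(BJ)/def2-SVP in the gas phase. The second has a 24.9 kcal/mol reaction energy in electronic energy between the separate, relaxed molecules of the two sides at PBE0-D3(BJ)/def2-TZVP//B3LYP-D3(BJ)/def2-SVP in the gas phase.

How far does each single point stand from the geometry's own level for the barrier? For the first, going from B3LYP-D3(BJ)/def2-SVP to PBE0-D3(BJ)/def2-SVP//B3LYP-D3(BJ)/def2-SVP, in electronic energy in the gas phase, raises the barrier, counted from the reactant at its lowest located minimum, by 5.6 kcal/mol. For the second, going from B3LYP-D3(BJ)/def2-SVP to PBE0-D3(BJ)/def2-TZVP//B3LYP-D3(BJ)/def2-SVP, in electronic energy in the gas phase, raises the barrier, counted from the reactant at its lowest located minimum, by 4.7 kcal/mol.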